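`CC(=O)/[C:5](C)=[S+:4]/[O-:1].CS[CH:9]=[CH2:7]`

Student: How high is the barrier of this step, and how far does the number differ from one level of theory to the next?

Tutor: Let us start with the structures as drawn. C5 carries a methyl group and an acetyl group, and it is double-bonded to S4, which bears the positive formal charge. S4 in turn holds O1, which bears the negative formal charge. On the alkene, C9 carries a methylthio group and C7 is the methylene end. Here is the step: `CC(=O)/[C:5](C)=[S+:4]/[O-:1].CS[CH:9]=[CH2:7]>>CS[C@@H:9]1[O:1][S:4][C@@:5](C)(C(C)=O)[CH2:7]1`. As drawn, from left to right, this step is a 1,3-dipolar cycloaddition of a sulfine (a thiocarbonyl oxide) to an alkene. This sulfine has two forms, and this step starts from the one with the larger group on carbon across from the oxygen; its barrier and reaction energy count from that form alone.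

Now read the atoms across the arrow. C5-C7 forms and O1-C9 forms, so C5, S4, O1, C9 and C7 make up a five-membered ring in the product, with the methylthio group on C9 and the methyl and acetyl groups both on C5. C5-S4 and C7-C9 each drop to a single bond. At the saddle point the reacting atoms form a ring of five atoms, and this transition state is exo, with the acetyl carbonyl group s-trans to the reacting C5-S4 double bond.

That saddle point and the minima on both sides were optimised at B3LYP-D3(BJ)/def2-SVP, and every other level is a single point on those geometries. Two questions are open. How high is the barrier at each level? And how far does each single point lie from the level of the geometry?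

The level is B3LYP-D3(BJ)/def2-SVP in the gas phase, the energies are given in electronic energy and a barrier is counted from the separated molecules, unless something else is named. For the first question, the step has a barrier of 6.6 kcal/mol in electronic energy above the separated molecules at B3LYP-D3(BJ)/def2-SVP in the gas phase. The first single point on these structures brings a barrier of 10.3 kcal/mol in electronic energy above the separated molecules at M06-2X/6-31G(d)//B3LYP-D3(BJ)/def2-SVP in the gas phase. The second single point brings a barrier of 13.9 kcal/mol in electronic energy above the separated molecules at PBE0-D3(BJ)/def2-TZVP//B3LYP-D3(BJ)/def2-SVP in the gas phase.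

Now the two ends of the path. The calculation arrives at a reaction energy that comes to -42.1 kcal/mol in electronic energy between the separate, relaxed molecules of the two sides at B3LYP-D3(BJ)/def2-SVP in the gas phase. The first single point yields a reaction energy that comes to -50.6 kcal/mol in electronic energy between the separate, relaxed molecules of the two sides at M06-2X/6-31G(d)//B3LYP-D3(BJ)/def2-SVP in the gas phase. The second single point yields a reaction energy that comes to -32.5 kcal/mol in electronic energy between the separate, relaxed molecules of the two sides at PBE0-D3(BJ)/def2-TZVP//B3LYP-D3(BJ)/def2-SVP in the gas phase.

Back to the barrier, and to the second question. Going from B3LYP-D3(BJ)/def2-SVP to M06-2X/6-31G(d)//B3LYP-D3(BJ)/def2-SVP, in electronic energy in the gas phase, raises the barrier, counted from the separated molecules, by 3.7 kcal/mol. For the other single point, going from B3LYP-D3(BJ)/def2-SVP to PBE0-D3(BJ)/def2-TZVP//B3LYP-D3(BJ)/def2-SVP, in electronic energy in the gas phase, raises the barrier, counted from the separated molecules, by 7.3 kcal/mol.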